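What has to happen to the bonds in `O[CH:6]=[O:5].C[C:2](C)=[CH:9]N>>C[C:2]1(C)[O:5][CH:6](O)[CH:9]1N`, and how high is the barrier?

In this step, as in every member of its class, a carbon-carbon bond forms, a carbon-oxygen bond forms, a carbon-carbon double bond becomes a single bond and a carbon-oxygen double bond becomes a single bond; the members are steps that start from two molecules, all from a public data set and recomputed here. Membership goes by the changing bonds and by which of them share an atom, not by what else the molecules bear; the largest member has 10 non-hydrogen atoms.

The bonds to make are C9-C6 and C2-O5: C9-C6 forms and C2-O5 forms. C2-C9 drops to a single bond, and C6-O5 drops to a single bond. Now the two molecules. One is formic acid, `[O:5]=[CH:6]O`, where C6 carries a hydrogen, a hydroxyl group and O5, its carbonyl oxygen. The other is an enamine, `C[C:2](C)=[CH:9]N`, with a carbon-carbon double bond between C2 and C9. C2 carries two methyl groups; C9 carries a hydrogen and an amino group. At the saddle point C2, C9, C6 and O5 form a ring of four atoms. The product, `C[C:2]1(C)[O:5][CH:6](O)[CH:9]1N`, is an oxetane: a new four-membered ring of three carbons and one oxygen. In it C2 bears two methyl groups, O5 and C9; C6 bears a hydrogen, a hydroxyl group, O5 and C9; C9 bears a hydrogen, an amino group, C2 and C6; O5 is the ring oxygen between C2 and C6.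

The geometries come from B3LYP-D3(BJ)/def2-SVP; the barriers, electronic energies in the gas phase, count from the separated molecules. 55.7 kcal/mol at M06-2X/def2-TZVP, 53.4 kcal/mol at ωB97M-V/def2-TZVP: this step's barrier moves by -2.3 kcal/mol between the two. That move has a median of -1.5 kcal/mol in its class (193 steps computed alike) and runs from -2.3 kcal/mol to -0.9 kcal/mol in eight of ten: this step lies at the lower edge of that span. For a next step computed alike expect the barrier at ωB97M-V/def2-TZVP within 0.8 kcal/mol of its barrier at M06-2X/def2-TZVP plus the class's median: in the class itself that held for eight of ten or more of the steps. If nothing is added, this step's barrier at M06-2X/def2-TZVP is 2.3 kcal/mol off the one at ωB97M-V/def2-TZVP; adding the median gives 54.2 kcal/mol and leaves 0.8 kcal/mol: within the allowance. This step is one of the 193 steps counted.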